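`CC(C)/[CH:1]=[S+:9]/[O-:8].Fc1cc(F)cc([C:6]#[CH:7])c1>>CC(C)[C@H:1]1[S:9][O:8][CH:7]=[C:6]1c1cc(F)cc(F)c1`

`CC(C)/[CH:1]=[S+:9]/[O-:8].C[Si](C)(C)[C:6]#[CH:7]>>CC(C)[C@H:1]1[S:9][O:8][CH:7]=[C:6]1[Si](C)(C)C`

The two reactions drawn here belong to one class: read from left to right, each is a 1,3-dipolar cycloaddition of a sulfine (a thiocarbonyl oxide) to an alkyne.

The single change between the two structures lies on C6 of the alkyne: the 3,5-difluorophenyl member carries a benzene ring there, with fluorine at the two positions meta to C6, and the trimethylsilyl member carries a silicon atom with three methyl groups. The changed group is thus attached directly to a reacting atom, and in the first case its fluorines stand further off, on the ring. The sulfine is the same molecule in both reactions. It is a chain of C1, S9 and O8, with C1 double-bonded to S9 and bearing an isopropyl group and a hydrogen; S9 has a formal positive charge and O8 a formal negative charge. Each alkyne is terminal: C6 is triple-bonded to C7, and C7 bears a hydrogen.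

In both members, two new bonds form: C1-C6 and O8-C7. No link between two atoms is lost in the drawing. C1-S9 drops to a single bond, and C6-C7 drops to a double bond. The formal charges are gone from the drawn products. Each product is a neutral five-membered ring running C1, S9, O8, C7, C6, with sulfur and oxygen adjacent. In that ring, C1 is a stereocentre that keeps the isopropyl group, and the changed group stands on the alkene carbon C6, next to C1.

Every barrier below is computed at B3LYP-D3(BJ)/def2-SVP in the gas phase; at 1.0 kcal/mol or less a gap counts as too close to call; both kinds of energy are computed on one set of geometries, optimised at B3LYP-D3(BJ)/def2-SVP, with the harmonic frequencies from there; the two barriers have the same kind of zero: the separated molecules; zero-point-corrected means that the zero-point energy of the harmonic vibrations is added to the electronic energy.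

In electronic energy one finds a barrier of 8.9 kcal/mol for the 3,5-difluorophenyl member and of 9.6 kcal/mol for the trimethylsilyl member; the gap, 0.7 kcal/mol, is too close to call.

In the zero-point-corrected energy, the 3,5-difluorophenyl member has a barrier of 9.8 kcal/mol and the trimethylsilyl member one of 10.9 kcal/mol; the 3,5-difluorophenyl member's is the lower by 1.1 kcal/mol.

From electronic energy to the zero-point-corrected energy the 3,5-difluorophenyl member's barrier moves by +0.9 kcal/mol and the trimethylsilyl member's by +1.3 kcal/mol: the gap (the trimethylsilyl member's barrier less the 3,5-difluorophenyl member's) goes from +0.7 kcal/mol to +1.1 kcal/mol and so moves by 0.4 kcal/mol.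

Across 562 counted pairs of 457 reactions in this class, 1.0 kcal/mol is the median size of a barrier's move and 0.1 kcal/mol that of a gap's; eight of ten gaps move by 0.3 kcal/mol or less; where the gap is called in electronic energy, in 276 pairs, the order holds in the zero-point-corrected energy in 256, turns in none and is too close to call in 20; the count takes in this pair too.

Turning to a further pair of the class, take the gap in electronic energy as the estimate of the gap in the zero-point-corrected energy, usually to within 0.3 kcal/mol; the barriers themselves move at least twice as far: 1.0 kcal/mol in the median against 0.1 kcal/mol; these numbers are on the change of the kind of energy alone, not on how true the harmonic treatment is.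

Here the gap moves by 0.4 kcal/mol, which is beyond the allowance of 0.3 kcal/mol; in electronic energy the two are too close to call; in the zero-point-corrected energy the 3,5-difluorophenyl member has the lower barrier.

How often such an estimate holds was counted on some computed cases of the class; for further cases it may hold less often.

Oxidised sulfur needs a larger basis than def2-SVP. Outside that comparison, on the same geometries, the more reliable ωB97M-V/def2-TZVP gives electronic barriers of 20.3 kcal/mol for the 3,5-difluorophenyl member and 20.6 kcal/mol for the trimethylsilyl member.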